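Look at the two molecules as drawn before you think about any energy. The diene `[CH2:6]=[CH:8][C:4](=[CH2:2])CC` has its ethyl group on the inner carbon C4, and its two ends, C2 and C6, are plain methylene ends. The partner `O=C/[CH:3]=[CH:1]/Cl` has a chlorine on C1 and an aldehyde group on C3. What has to happen? C6-C3 forms and C2-C1 forms, which closes a six-membered ring in the product `CC[C:4]1=[CH:8][CH2:6][C@H:3](C=O)[C@@H:1](Cl)[CH2:2]1`. Inside the diene, C8-C4 rises to a double bond, while C6-C8 and C4-C2 drop to single bonds, as does C3-C1 in the partner. The transition state has the shape exo, with the aldehyde's carbonyl group s-cis to the C3-C1 double bond and the reacting atoms in a ring of six.

How high would you put the climb from the structures alone? The forecaster reasoned that the aldehyde group draws electron density out of the double bond of the enal. It thought that the ethyl group speeds the addition mildly by donation. The chlorine was expected to get in the way somewhat at the new bond to C1, and its electronic effect was expected to be weak. The forecaster concluded that the barrier should be that of an activated but not strongly polarised cycloaddition. For the reaction energy the forecaster argued that trading two pi bonds for two sigma bonds should release a great deal of energy, and that the substituents should change this only slightly.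

Now you need a convention: the level is ωB97M-V/def2-TZVP//B3LYP-D3(BJ)/def2-SVP in the gas phase and the energies are given in electronic energy, unless something else is named; a barrier is counted from the separated molecules. For this saddle point the calculation gives a 17.5 kcal/mol barrier in electronic energy above the separated molecules at ωB97M-V/def2-TZVP//B3LYP-D3(BJ)/def2-SVP in the gas phase. On the height of the barrier, the blind forecast of 17.5 kcal/mol for the barrier in electronic energy above the separated molecules at ωB97M-V/def2-TZVP//B3LYP-D3(BJ)/def2-SVP in the gas phase was exactly right, which counts as a hit. The blind forecast of -37.0 kcal/mol for the reaction energy in electronic energy between the separate, relaxed molecules of the two sides at ωB97M-V/def2-TZVP//B3LYP-D3(BJ)/def2-SVP in the gas phase was 10.3 kcal/mol too high.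

Is that the only number you can call the barrier? Walk up the ladder of energies with me. With vibrations in their ground state included, going from electronic energy to electronic energy with zero-point energy at B3LYP-D3(BJ)/def2-SVP in the gas phase raises the barrier, counted from the separated molecules, by 1.5 kcal/mol. The enthalpy of activation is the difference in heat content between the saddle point and the starting molecules, thermal energy of motion included. Here, going from electronic energy to enthalpy at B3LYP-D3(BJ)/def2-SVP in the gas phase moves the barrier, counted from the separated molecules, by 0.8 kcal/mol, which counts as about the same. Next comes the free energy, where you find a 31.3 kcal/mol barrier in free energy (harmonic, 1 atm) above the separated molecules at ωB97M-V/def2-TZVP//B3LYP-D3(BJ)/def2-SVP in the gas phase. What if the low modes are handled after Grimme? Then the same saddle point shows a 32.3 kcal/mol barrier in free energy (low modes after Grimme, 1 atm) above the separated molecules at ωB97M-V/def2-TZVP//B3LYP-D3(BJ)/def2-SVP in the gas phase. And with the other standard state, the result is a 30.4 kcal/mol barrier in free energy (low modes after Grimme, 1 M) above the separated molecules at ωB97M-V/def2-TZVP//B3LYP-D3(BJ)/def2-SVP in the gas phase.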